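Start with what sits on the reacting atoms. The sulfine `CC(C)/[CH:4]=[S+:3]/[O-:5]` carries an isopropyl group on C4, and C4 is double-bonded to S3. O5 hangs on the sulfur and bears the formal negative charge, with the formal positive charge on S3. The alkyne `[CH:7]#[C:2]CC` is terminal: C7 carries only a hydrogen, while C2 carries an ethyl group.

The reaction as drawn is `CC(C)/[CH:4]=[S+:3]/[O-:5].CC[C:2]#[CH:7]>>CC[C:2]1=[CH:7][O:5][S:3][C@H:4]1C(C)C`.

The step drawn here, read from left to right, is a 1,3-dipolar cycloaddition of a sulfine (a thiocarbonyl oxide) to an alkyne.

C4-C2 forms and O5-C7 forms. C4-S3 drops to a single bond, and the triple bond C2-C7 ends up as the ring double bond. The product `CC[C:2]1=[CH:7][O:5][S:3][C@H:4]1C(C)C` has a ring of five atoms. Going round it, the atoms run C4, S3, O5, C7, C2 and back to C4.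

How hard should this be? The forecaster reasoned that an unactivated alkyne would be a sluggish partner. The forecaster thought an alkyne would distort less than an alkene but have a less polarizable pi system. The forecaster judged the sulfine a moderately reactive dipole. The forecaster reasoned that a new carbon-carbon bond and a new carbon-oxygen bond would replace one pi bond of the alkyne and the weak pi system of the sulfine. The forecaster expected ring closure and the loss of the charge-separated dipole to favour the product.

Now for the numbers. What follows is electronic energy at ωB97M-V/def2-TZVP on geometries from B3LYP-D3(BJ)/def2-SVP in the gas phase wherever nothing else is named, with each barrier counted from the separated molecules.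

The calculation finds a 23.5 kcal/mol barrier in electronic energy above the separated molecules at ωB97M-V/def2-TZVP//B3LYP-D3(BJ)/def2-SVP in the gas phase for this step. On the height of that climb, the blind forecast of 21.0 kcal/mol for the barrier in electronic energy above the separated molecules at ωB97M-V/def2-TZVP//B3LYP-D3(BJ)/def2-SVP in the gas phase came out 2.5 kcal/mol too low.

Next comes the choice of method. The barrier in electronic energy above the separated molecules in the gas phase, always with the saddle point and the minima on both sides as optimised at B3LYP-D3(BJ)/def2-SVP, comes to 12.8 kcal/mol at B3LYP-D3(BJ)/def2-SVP, 21.2 kcal/mol at B3LYP/6-31G(d), 23.7 kcal/mol at M06-2X/def2-TZVP, 12.4 kcal/mol at PBE0-D3(BJ)/def2-SVP and 23.5 kcal/mol at ωB97M-V/def2-TZVP.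

Against the method that supplied the geometries, in electronic energy in the gas phase, the change from B3LYP-D3(BJ)/def2-SVP to B3LYP/6-31G(d)//B3LYP-D3(BJ)/def2-SVP raises the barrier, counted from the separated molecules, by 8.4 kcal/mol. Next in line, in electronic energy in the gas phase, the change from B3LYP-D3(BJ)/def2-SVP to M06-2X/def2-TZVP//B3LYP-D3(BJ)/def2-SVP raises the barrier, counted from the separated molecules, by 10.9 kcal/mol. For the remaining method, in electronic energy in the gas phase, the change from B3LYP-D3(BJ)/def2-SVP to PBE0-D3(BJ)/def2-SVP//B3LYP-D3(BJ)/def2-SVP moves the barrier, counted from the separated molecules, by 0.4 kcal/mol, which counts as about the same.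

That leaves the question of where the step leads. This step ends with a -48.1 kcal/mol reaction energy in electronic energy between the minima at the two ends of the path at ωB97M-V/def2-TZVP//B3LYP-D3(BJ)/def2-SVP in the gas phase. The same path has a -58.1 kcal/mol reaction energy in electronic energy between the minima at the two ends of the path at B3LYP-D3(BJ)/def2-SVP in the gas phase. The calculation adds a -51.4 kcal/mol reaction energy in electronic energy between the separate, relaxed molecules of the two sides at ωB97M-V/def2-TZVP//B3LYP-D3(BJ)/def2-SVP in the gas phase. The blind forecast of -38.0 kcal/mol for the reaction energy in electronic energy between the separate, relaxed molecules of the two sides at ωB97M-V/def2-TZVP//B3LYP-D3(BJ)/def2-SVP in the gas phase came out 13.4 kcal/mol too high.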